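`C[C:3](=[O:8])[OH:12].C[C:2](=[CH2:9])[CH:1]([OH:11])[NH2:10]`

Look first at what sits on the reacting atoms. C1 carries a hydroxyl group, O11 with H11, and an amino group, N10. Next to it stands C2, which bears a methyl group and a double bond to the methylene end C9. The other partner is acetic acid: C3 bears a methyl group, the carbonyl oxygen O8 and the hydroxyl oxygen O12, and O12 holds H12. Here is the reaction as drawn: `C[C:3](=[O:8])[OH:12].C[C:2](=[CH2:9])[CH:1]([OH:11])[NH2:10]>>C[C:3]([O:8][CH2:9][CH:2](C)[CH:1]=[O:11])=[O:12].[NH3:10]`.

What has to change? Three bonds form: C2-H11, N10-H12 and C9-O8. Three break: O11-H11, C1-N10 and O12-H12. C1-O11 rises to a double bond, and so does C3-O12, while C3-O8 and C2-C9 each drop to a single bond. So H12 passes from O12 to N10, H11 passes from O11 to C2, O8 ends up on C9, and N10 leaves as ammonia.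

What should such a step cost? The forecaster reasoned that the amino group on C1 would be a poor leaving group until protonated. It reasoned that H11 would land on a carbon only modestly basic. The forecaster thought that O8 would have to reach C9 through heavy-atom motion. The forecaster expected a barrier standing well above that of a simple proton transfer or a single addition. And the sequence? The forecaster reasoned that light protons would move ahead of the heavy atoms, and it expected H12 to reach N10 while C9-O8 was still long. The forecaster argued that the carbonyl on C1 would have to be developed for the nitrogen to leave, and it expected a late transition state. The forecaster concluded that the gap between proton transfer and carbon-oxygen bond formation would give a single transition state with two recognizable stages.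

Now for the calculation. The level is B3LYP-D3(BJ)/def2-SVP in the gas phase and the energies are given in electronic energy, unless something else is named; a barrier is counted from the complex of the two partners. For the bonds, the bond orders are of Wiberg's kind, in the IAO basis.

Look at O12-H12 and N10-H12, and at C9-O8. 1% into the stretch of the path in which the bonds change, the electronic energy at B3LYP-D3(BJ)/def2-SVP in the gas phase stands at 24.2 kcal/mol above the complex of the two partners; C2-H11 is 2.31 Å long (bond order 0.01), N10-H12 is 1.53 Å long (0.26), C9-O8 is 2.15 Å long (0.09), O11-H11 is 0.97 Å long (0.85), C1-N10 is 1.47 Å long (0.97), O12-H12 is 1.04 Å long (0.62).

Where does the transition state lie? The transition state comes at 50% of the stretch of the path in which the bonds change. At that saddle point the calculation gives a barrier in electronic energy above the complex of the two partners at B3LYP-D3(BJ)/def2-SVP in the gas phase that comes to 64.2 kcal/mol. Beside it stands a barrier in electronic energy above the complex of the two partners at ωB97M-V/def2-TZVP//B3LYP-D3(BJ)/def2-SVP in the gas phase that comes to 65.7 kcal/mol. On the height, the blind forecast of 45.0 kcal/mol for the barrier in electronic energy above the complex of the two partners at B3LYP-D3(BJ)/def2-SVP in the gas phase was 19.2 kcal/mol too low. The blind forecast that the transition state would be late holds: judged by how far the bond changes have come, the transition state is late. As for the shape of the path, the forecast that the path would run in two stages holds: the path runs in two stages through a single transition state, with no minimum between them.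

Do the bonds change together or one after the other? Along the path N10-H12 changes before C2-H11, and along the path C2-H11 changes before C1-N10. The blind forecast that N10-H12 would change before C9-O8 along the path stays open: the calculation does not settle it.

And how does C1-N10 behave? C1-N10 reaches half of its change at 75% of the stretch of the path in which the bonds change. Now look at C1-N10 and C2-H11 once more. 99% into the stretch of the path in which the bonds change, the electronic energy at B3LYP-D3(BJ)/def2-SVP in the gas phase stands at 15.2 kcal/mol above the complex of the two partners; C2-H11 is 1.10 Å long (bond order 0.92), N10-H12 is 1.02 Å long (0.87), C9-O8 is 1.45 Å long (0.90), O11-H11 is 2.41 Å long (0.00), C1-N10 is 2.15 Å long (0.24), O12-H12 is 1.89 Å long (0.05).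

At 99% of that stretch the path is not yet at its end: the energy there lies 10.0 kcal/mol above the minimum at the product end of the path. The calculation gives a reaction energy in electronic energy between the minima at the two ends of the path at B3LYP-D3(BJ)/def2-SVP in the gas phase that comes to 5.2 kcal/mol.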